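`O=c1o[c:2](C(F)(F)F)[cH:1][cH:4][cH:8]1.CS[C:7]#[CH:3]>>CS[C:7]1=[CH:3][C@@H:8]2C(=O)O[C@@:2]1(C(F)(F)F)[CH:1]=[CH:4]2`

`O=c1o[c:2](-c2ccccc2)[cH:1][cH:4][cH:8]1.CS[C:7]#[CH:3]>>CS[C:7]1=[CH:3][C@H:8]2C(=O)O[C@:2]1(c1ccccc1)[CH:1]=[CH:4]2`

One class holds both reactions shown: taken from left to right as drawn, either one is a Diels-Alder reaction of a 2-pyrone with an alkyne.

The trifluoromethyl member and the phenyl member have the same alkyne on the left-hand side: hydrogen on C3, and on C7 a sulfur carrying a methyl group. Beside it in each reaction stands the pyrone, a six-membered ring made up of the ring oxygen, the carbonyl carbon, and C2, C1, C4 and C8. The ring oxygen is bonded to C2, and the carbonyl carbon to C8. On the right-hand side of each reaction there is one molecule, in which C2 and C8 are joined by three two-atom bridges: C7 and C3, C1 and C4, and the ring oxygen with the carbonyl carbon.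

The right-hand side has two bonds that the left-hand side has not: C8-C3 and C2-C7. No bond breaks as drawn. C3-C7 is a triple bond on the left-hand side and a double bond on the right-hand side. C4-C1 rises to a double bond, while C8-C4 and C1-C2 each drop to a single bond.

The one group that is changed is the group on C2: trifluoromethyl in the trifluoromethyl member, phenyl in the phenyl member. On both sides of each reaction it sits directly on C2, an atom of the new bond C2-C7. From the other new bond, C8-C3, it is further off.

A reaction energy is, for both members, the difference between the separate, relaxed molecules of the two sides, left-hand side subtracted from right-hand side; lower means further towards the negative; at 1.0 kcal/mol or less apart, two reaction energies are too close to call; the level B3LYP-D3(BJ)/def2-SVP and electronic energy are common to the four reaction energies; the structures of reactants and products were optimised once, in the gas phase, and both media use them.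

For the reaction energy in the gas phase the calculation returns -38.9 kcal/mol for the trifluoromethyl member and -34.6 kcal/mol for the phenyl member: a difference of 4.3 kcal/mol, and the trifluoromethyl member lies lower.

The trifluoromethyl member's reaction energy in a conductor-like polarizable continuum model of acetonitrile amounts to -37.2 kcal/mol, the phenyl member's to -32.6 kcal/mol, so that the trifluoromethyl member lies 4.6 kcal/mol lower.

The difference, the phenyl member's reaction energy less the trifluoromethyl member's, is what a formal exchange would cost or give: the phenyl member's reaction forwards together with the trifluoromethyl member's backwards.

The step from the gas phase to the conductor-like model of acetonitrile changes the reaction energy of the trifluoromethyl member by +1.7 kcal/mol and that of the phenyl member by +2.0 kcal/mol; the difference reads +4.3 kcal/mol in the gas phase and +4.6 kcal/mol in the conductor-like model of acetonitrile and so changes by 0.3 kcal/mol.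

From 315 reactions of this class 533 pairs were formed and counted: one reaction energy shifts by 2.0 kcal/mol and a pair's difference by 0.5 kcal/mol (median sizes); in eight pairs out of ten the difference changes by 0.9 kcal/mol at most; a lower member is named in the gas phase in 414 pairs; in the conductor-like model of acetonitrile that member stays lower in 383, gives way in none, and the call is too close in 31; that count includes this pair.

Given a further pair from this class, the difference in the gas phase is kept as the estimate in the conductor-like model of acetonitrile, with 0.9 kcal/mol either way covering eight cases out of ten; of the 414 ranked pairs the ranking survives in 383; single reaction energies are shifted at least twice as much, 2.0 kcal/mol against 0.5 kcal/mol in the median; whether the continuum model is right in itself, these counts do not say.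

This pair's own difference changes by 0.3 kcal/mol between the two settings, within the rule's 0.9 kcal/mol; in the gas phase as in the conductor-like model of acetonitrile, the lower reaction energy belongs to the trifluoromethyl member.

How often such an estimate holds was counted on some computed cases of the class; for further cases it may hold less often.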